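In `c12ccccc2ccc(-c2nc3n(c2C[N:5](C2Cc4c(cccc4)C2)CCC[CH2:1][Br:3])ccs3)c1>>[Br-:3].c1cc2c(cccc2)cc1-c1nc2sccn2c1C[N+:5]1(C2Cc3c(cccc3)C2)CCC[CH2:1]1`, N5 is a tertiary amine nitrogen: it bears an indane ring, a methylene group joined to a fused heteroaryl system with a naphthyl substituent, and a chain of four carbons that ends at C1, the carbon carrying Br3. C1-N5 forms and Br3-C1 breaks. The product holds a five-membered ring and a formally positive nitrogen. What happens here is a displacement of bromide by an amine of the same chain, which closes a ring.

The forecaster reasoned that the chain should hold the nucleophile close, and that five-membered closure should be kinetically favourable. It reasoned that bromide should be a good leaving group on a primary carbon. It thought that the two large substituents on nitrogen should work against these advantages. It argued that the developing charges would be paid for almost entirely by the attraction between the ammonium centre and the departing bromide, and that this should make the step harder. GFN2-xTB supplied the Wiberg bond orders. The forecaster concluded that the products would be a high-energy ion pair, and that the transition state should be late. It expected Br3-C1 to be strongly stretched and C1-N5 to be advanced but clearly longer than a finished bond.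

How long are the two bonds in each structure? The optimised reactant shows Br3-C1 at 1.95 Å at the path's start. The saddle point has 2.02 Å for C1-N5 and 2.53 Å for Br3-C1 at the saddle point. For the forming bond, the guess of 2.05 Å for C1-N5 proved 0.03 Å too long. The guess of 2.60 Å for Br3-C1 turned out 0.07 Å too long. In the product, the computation gives C1-N5 measuring 1.52 Å at the product end. Bond orders complete the description of the saddle point, which carries a C1-N5 bond order of 0.35 at the saddle point beside a Br3-C1 bond order of 0.52.

What is the barrier? Gas-phase electronic energy is meant, counted from the minimum on the reactant side, where nothing else is named. The neural network potential OrbMol v2 supplied the geometries and energies. The calculation arrives at a 25.5 kcal/mol barrier. The blind forecast of 24.0 kcal/mol for the barrier turned out 1.5 kcal/mol too low. The step as a whole comes to a -6.5 kcal/mol reaction energy from start to end of the path, where the products lie together as an ion pair. At this level the ion pair lies below the reactant, so the guess that it would be high in energy did not hold. The path started from one initial conformer. The potential approximates ωB97M-V in def2-TZVPD.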